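`CC(C)C[C:1]1=[C:4](C#N)[C@@H:8]2O[C@H:5]1[CH:6]=[CH:9]2>>CC(C)C[C:1]#[C:4]C#N.o1[cH:8][cH:9][cH:6][cH:5]1`

`COc1ccccc1[C:1]1=[C:4](C#N)[C@H:8]2O[C@@H:5]1[CH:6]=[CH:9]2>>COc1ccccc1[C:1]#[C:4]C#N.o1[cH:8][cH:9][cH:6][cH:5]1`

The pair shown is made of two reactions of a single class: from left to right as drawn, a retro-Diels-Alder loss of an alkyne from a 7-oxanorbornadiene to a furan each time.

The one change between the two structures is the group on C1: an isobutyl group in the isobutyl member, a 2-methoxyphenyl group in the 2-methoxyphenyl member. In both reactions the left-hand side is a single bicyclic molecule: a six-membered carbon ring of C1, C4, C8, C9, C6 and C5, with an oxygen bridge spanning C8 and C5. C1 and C4 share a double bond, as do C6 and C9, and C4 carries the cyano group. The right-hand side is two separate molecules: a furan, whose five-membered ring holds the oxygen with C5, C6, C9 and C8, and an alkyne built on C1 and C4.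

Two bonds are gone on the right-hand side: C8-C4 breaks and C5-C1 breaks. No new bond joins atoms that are unbonded on the left-hand side. Between atoms already bonded, C1-C4 rises to a triple bond, C8-C9 rises to a double bond, C6-C5 rises to a double bond, and C9-C6 drops to a single bond.

The changed group sits directly on C1 on each side, so on an atom whose bonds change: on the left-hand side on the ring carbon of C5-C1, on the right-hand side on the alkyne carbon at the opposite end from the cyano-bearing C4. In the isobutyl member a methylene carbon is bonded to C1. In the 2-methoxyphenyl member a benzene ring carbon is bonded to C1, and the methoxy group stands on the ring carbon next to that one.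

Only the medium changes; the reaction energies stay electronic and at B3LYP-D3(BJ)/def2-SVP; the same structures, those optimised in the gas phase, are used in both media; lower means more negative or less positive, and a lower member is named only where the two differ by more than 1.0 kcal/mol; right-hand side less left-hand side, taken between the separate, relaxed molecules of the two sides: that is either member's reaction energy.

In the gas phase, 12.2 kcal/mol is computed as the reaction energy of the isobutyl member, 13.8 kcal/mol as that of the 2-methoxyphenyl member; the isobutyl member's reaction energy is the lower of the two, by 1.6 kcal/mol.

In a conductor-like polarizable continuum model of acetonitrile the reaction energy of the isobutyl member is 13.0 kcal/mol and that of the 2-methoxyphenyl member 13.9 kcal/mol; the two differ by 0.9 kcal/mol: too close to call.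

On paper, the 2-methoxyphenyl member's reaction forwards and the isobutyl member's backwards add up to an exchange, whose energy is the 2-methoxyphenyl member's reaction energy less the isobutyl member's.

The shifts from the gas phase to the conductor-like model of acetonitrile are +0.8 kcal/mol (the isobutyl member) and +0.1 kcal/mol (the 2-methoxyphenyl member); the difference reads +1.6 kcal/mol in the gas phase and +0.9 kcal/mol in the conductor-like model of acetonitrile and so changes by 0.7 kcal/mol.

For 202 pairs from 157 reactions of the class, the median sizes are 1.0 kcal/mol for the shift of a reaction energy and 0.4 kcal/mol for the change of a difference; in eight pairs out of ten the change stays at 0.8 kcal/mol or less; 108 pairs can be ranked in the gas phase, and in the conductor-like model of acetonitrile the ranking is unchanged in 99, reversed in none and lost, as too close, in 9; this pair was itself counted.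

Given a further pair from this class, estimate the difference in the conductor-like model of acetonitrile by the one in the gas phase; eight times out of ten the two lie within 0.8 kcal/mol; the ranking is kept in 99 of 108 ranked pairs; for a single reaction energy the median shift is 1.0 kcal/mol, two times the difference's 0.4 kcal/mol or more; the counts compare one setting with the other and give no verdict on the continuum model.

Held against that rule, this pair's difference changes by 0.7 kcal/mol, within the rule's 0.8 kcal/mol; and a ranking is possible in the gas phase (the isobutyl member lower) but not in the conductor-like model of acetonitrile.

How often such an estimate holds was counted on some computed cases of the class; for further cases it may hold less often.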